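Bonds that change in `O=[C:7]1[CH2:8][C@@:2](c2cccc(Cl)c2)(C(F)(F)F)[O:9]1>>O=[C:7]=[CH2:8].FC(F)(F)[C:2](c1cccc(Cl)c1)=[O:9]`: C8-C2 and O9-C7 break. C8-C7 rises to a double bond, and C2-O9 rises to a double bond. No bond forms between atoms that start apart. Reading the left side: C7, C8, C2 and O9 make up a four-membered ring, C7 also carries the exocyclic carbonyl oxygen, and C2 carries the trifluoromethyl group and the chlorophenyl ring. Cut across the ring and the pieces are easy to name: C7 and C8 leave as `C=C=O`, while C2 and O9 leave as `O=C(c1cccc(Cl)c1)C(F)(F)F`. The step drawn here, read from left to right, is a [2+2] cycloreversion of a beta-lactone to a ketene and a carbonyl compound.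

Where the structures come from matters for everything below. The saddle point and the minima on both sides were optimised at B3LYP-D3(BJ)/def2-SVP, and every other level in these notes is a single point on those geometries. Open questions for myself: how high is the barrier at the geometry's own level, what is the reaction energy there, and what becomes of both at the other levels? Which way does each shift go, and by how much?

Convention for these notes: the level is B3LYP-D3(BJ)/def2-SVP in the gas phase and the energies are given in electronic energy, unless something else is named; a barrier is counted from the reactant at its lowest located minimum. Start at the geometry's own level. The calculation finds a barrier in electronic energy above the reactant at its lowest located minimum at B3LYP-D3(BJ)/def2-SVP in the gas phase that comes to 53.1 kcal/mol. Between the two sides of the step stands a reaction energy in electronic energy between the separate, relaxed molecules of the two sides at B3LYP-D3(BJ)/def2-SVP in the gas phase that comes to 31.0 kcal/mol.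

Now keep the functional and change only the basis set. What is the barrier there? On those same geometries, the step comes out with a barrier in electronic energy above the reactant at its lowest located minimum at B3LYP-D3(BJ)/def2-TZVP//B3LYP-D3(BJ)/def2-SVP in the gas phase that comes to 50.4 kcal/mol. For the two sides, I write down a reaction energy in electronic energy between the separate, relaxed molecules of the two sides at B3LYP-D3(BJ)/def2-TZVP//B3LYP-D3(BJ)/def2-SVP in the gas phase that comes to 24.2 kcal/mol. Which way did the barrier shift? Going from B3LYP-D3(BJ)/def2-SVP to B3LYP-D3(BJ)/def2-TZVP//B3LYP-D3(BJ)/def2-SVP, in electronic energy in the gas phase, lowers the barrier, counted from the reactant at its lowest located minimum, by 2.8 kcal/mol.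

Then the other functional, one basis set after the other. Computed on the same geometries, the step has a barrier in electronic energy above the reactant at its lowest located minimum at M06-2X/6-31G(d)//B3LYP-D3(BJ)/def2-SVP in the gas phase that comes to 59.6 kcal/mol. Its two sides are separated by a reaction energy in electronic energy between the separate, relaxed molecules of the two sides at M06-2X/6-31G(d)//B3LYP-D3(BJ)/def2-SVP in the gas phase that comes to 36.7 kcal/mol. And the shift against the geometry's own level? Going from B3LYP-D3(BJ)/def2-SVP to M06-2X/6-31G(d)//B3LYP-D3(BJ)/def2-SVP, in electronic energy in the gas phase, raises the barrier, counted from the reactant at its lowest located minimum, by 6.5 kcal/mol.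

One entry is left in the series. Here the saddle point lies at a barrier in electronic energy above the reactant at its lowest located minimum at M06-2X/def2-TZVP//B3LYP-D3(BJ)/def2-SVP in the gas phase that comes to 57.7 kcal/mol. The products and the reactant stand apart by a reaction energy in electronic energy between the separate, relaxed molecules of the two sides at M06-2X/def2-TZVP//B3LYP-D3(BJ)/def2-SVP in the gas phase that comes to 30.6 kcal/mol. One shift remains to note down for this series. Going from B3LYP-D3(BJ)/def2-SVP to M06-2X/def2-TZVP//B3LYP-D3(BJ)/def2-SVP, in electronic energy in the gas phase, raises the barrier, counted from the reactant at its lowest located minimum, by 4.6 kcal/mol.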